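`C[C:9](C)=[N+:4](C1CC1)[BH3-:8]>>C[CH:9](C)[N:4](C1CC1)[BH2:8]`

`C[C:9](C)=[N+:4](C1CCCC1)[BH3-:8]>>C[CH:9](C)[N:4](C1CCCC1)[BH2:8]`

The two reactions shown share their class: either one, taken from left to right as drawn, is a hydride shift from boron to carbon in the Lewis adduct of a borane and an imine.

The cyclopropyl member and the cyclopentyl member share one reacting core: B8 is bonded to N4, N4 is bonded to C9, and C9 bears two methyl groups. The left-hand side of each reaction is a molecule with formal charges: B8 carries a negative charge and three hydrogens, H8 among them, and N4 carries a positive charge and is joined to C9 by a double bond. The right-hand side of each reaction is a molecule with no formal charges, in which B8 carries two hydrogens and C9 carries the former H8. The right-hand side has the H8-C9 bond, which the left-hand side lacks, and the B8-H8 bond is gone. In the same step C9-N4 drops to a single bond. On the right-hand side, C9 with its two methyl groups and H8 forms an isopropyl group on N4. The one group changed from one member to the other is the ring on N4: a cyclopropyl group in the cyclopropyl member, a cyclopentyl group in the cyclopentyl member. The cyclopropyl ring holds three carbon atoms, the cyclopentyl ring five. On each side of either reaction this ring sits directly on N4, an atom whose bond to C9 changes, and its attached carbon stands two bonds from B8 and two bonds from C9.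

The same structures, those optimised at B3LYP-D3(BJ)/def2-SVP, are used at both levels; lower means further towards the negative; at 1.0 kcal/mol or less apart, two reaction energies are too close to call; only the level changes; the reaction energies stay electronic and in the gas phase; right-hand side less left-hand side, taken between the reactant and the product, each at its lowest located minimum: that is either member's reaction energy.

At B3LYP-D3(BJ)/def2-SVP the cyclopropyl member shows a reaction energy of -24.1 kcal/mol, the cyclopentyl member one of -22.6 kcal/mol; the two differ by 1.5 kcal/mol, with the cyclopropyl member the lower.

At ωB97M-V/def2-TZVP the reaction energy of the cyclopropyl member is -24.0 kcal/mol and that of the cyclopentyl member -22.5 kcal/mol; the difference comes to 1.5 kcal/mol, and the lower value belongs to the cyclopropyl member.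

The difference, the cyclopentyl member's reaction energy less the cyclopropyl member's, is what a formal exchange would cost or give: the cyclopentyl member's reaction forwards together with the cyclopropyl member's backwards.

Putting ωB97M-V/def2-TZVP in place of B3LYP-D3(BJ)/def2-SVP shifts the cyclopropyl member's reaction energy by +0.1 kcal/mol and the cyclopentyl member's by +0.1 kcal/mol: the difference stays at +1.5 kcal/mol, the same to the tenth.

For 130 counted pairs from 95 reactions of the class, the median shift of a reaction energy is 0.3 kcal/mol in size, the median change of a difference 0.3 kcal/mol; eight in ten differences change by 0.6 kcal/mol or less; 86 pairs can be ranked at B3LYP-D3(BJ)/def2-SVP, and at ωB97M-V/def2-TZVP the ranking is unchanged in 79, reversed in none and lost, as too close, in 7; this pair is one of the pairs counted for the class.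

On a further pair from this class, take the difference at ωB97M-V/def2-TZVP to be its value at B3LYP-D3(BJ)/def2-SVP: within 0.6 kcal/mol of that value eight times out of ten; the ranking is kept in 79 of 86 ranked pairs; here the difference is no steadier than a single reaction energy, whose median shift is 0.3 kcal/mol against 0.3 kcal/mol; agreement between the two settings is counted; the accuracy of either level is a separate matter.

In this pair the difference is the same to the tenth at both settings, within the rule's 0.6 kcal/mol; the ranking is the same both times: the cyclopropyl member lies lower at B3LYP-D3(BJ)/def2-SVP and at ωB97M-V/def2-TZVP.

How often such an estimate holds was counted on some computed cases of the class; for further cases it may hold less often.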